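The reaction `Fc1ccccc1[C@@H:3]([CH:4]=[CH2:7])[O:9][C:6]#[N:8]>>Fc1ccccc1/[CH:3]=[CH:4]\[CH2:7][N:8]=[C:6]=[O:9]` has one bond to make, N8-C7, and one to break, O9-C3. In the reactant `[CH2:7]=[CH:4][C@@H:3]([O:9][C:6]#[N:8])c1ccccc1F`, C3 is a stereocentre that carries a hydrogen, an aryl ring with fluorine on the carbon next to the point of attachment, the vinyl group of C4 and C7, and the oxygen O9. O9 is bonded onward to C6, and C6 is joined to the terminal nitrogen N8 by a triple bond: this is the cyanate group. Counting along the chain from N8 through C6, O9, C3 and C4 to C7 gives six atoms, and the two ends of the chain, N8 and C7, are unbonded in the reactant. The bond to be broken, O9-C3, is the middle bond of that chain. It divides the chain into two units of three atoms, O9, C6, N8 and C3, C4, C7, and the new bond N8-C7 joins them at their opposite ends. The four remaining bonds of the chain all change their order. The product `[O:9]=[C:6]=[N:8][CH2:7]/[CH:4]=[CH:3]\c1ccccc1F` holds an isocyanate group on the methylene carbon C7. C6-O9 rises to a double bond, and N8-C6 drops to a double bond. C4-C7 drops to a single bond, and C3-C4 rises to a double bond. The two middle atoms, C4 and C6, keep both of their neighbours. C3 ends as an alkene carbon, its stereocentre is lost, and the new double bond is drawn cis, with the aryl ring and C7 on the same side of C3-C4. Neither structure bears a formal charge, and the aryl ring and its fluorine stand outside the list of changing bonds. At the transition state the reacting atoms form a ring of six atoms: C3, C4, C7, N8, C6 and O9. How high is the saddle point between these two structures? Each number in a solvent rests on single points at the gas-phase geometries, in electronic energy at B3LYP-D3(BJ)/def2-SVP, and is set against the gas phase; the barrier is counted from the minimum at the reactant end of the path; up to 0.5 kcal/mol counts as about the same. The calculation gives this rearrangement a barrier of 13.3 kcal/mol in the gas phase. Acetonitrile lowers the barrier by 2.2 kcal/mol in the conductor-like model and lowers it by 2.9 kcal/mol in SMD. Toluene lowers the barrier by 1.1 kcal/mol in the conductor-like model and lowers it by 1.7 kcal/mol in SMD. In the conductor-like model the barrier comes out 1.1 kcal/mol lower in acetonitrile than in toluene. Charges are IAO charges. The labelled atoms are the carbons C3, C4, C6 and C7, the nitrogen N8 and the oxygen O9 as drawn, and at them N8-C7 forms, O9-C3 breaks, C6-O9 and C3-C4 rise to double bonds, N8-C6 drops to a double bond and C4-C7 drops to a single bond. The labelled atoms bear about as much charge, whatever its sign, at the transition state as at the reactant end of the path. Of every 100 steps computed alike whose labelled atoms bear about as much charge, signs aside, at the transition state, acetonitrile in the conductor-like model lowers the barrier in 51, leaves it about the same in 33 and raises it in 16: this step is one of the 51 with the lower barrier; in SMD acetonitrile lowers this step's barrier.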